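The problem concerns one unimolecular step, `[H]/N=[C:1]1/[C:8](C)=N[CH:6]=[CH:9]1>>C[C:8]1=N[CH:6]1[CH:9]=[C:1]=N`. What barrier does the calculation give for it, and what reaction energy? For the convention of the answer, energies are given in electronic energy at B3LYP-D3/TZVP in the gas phase, unless something else is named, and a barrier is counted from the reactant as the data set optimised it on its own. The energies are the RGD1 data set's own, at B3LYP-D3/TZVP; the set assigned the saddle point to this reaction with a trained classifier and reports no path followed from it at a DFT level; bond orders and charges are ours, at B3LYP-D3(BJ)/def2-SVP on the data set's geometries.

Which bonds change? In the reactant `[H]/N=[C:1]1\[CH:9]=[CH:6]N=[C:8]1C` five atoms make a ring: C1, C8, the ring nitrogen, C6 and C9. C1 bears the imino group outside the ring, and C8 bears the methyl group. In the product `C[C:8]1=N[CH:6]1[CH:9]=[C:1]=N` C8, the ring nitrogen and C6 make a ring of three atoms, and C9 and C1 stand outside it in a chain that carries the nitrogen of the former imino group. So C8-C6 forms and C8-C1 breaks. The drawn structures also show that C1-C9 rises to a double bond and that C6-C9 drops to a single bond.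

What kind of transition state is this? The four reacting atoms C8, C1, C9 and C6 form a ring of four atoms at the saddle point. C8 keeps its bond to the ring nitrogen in both drawn structures.

How high would one put the barrier from the structures alone? The forecaster reasoned that the reactant is a comfortable conjugated ring. It reasoned that the product pays for a small unsaturated ring and for a cumulated chain. The product was therefore expected to lie above the reactant, and the barrier was expected to be high. The forecaster thought that the methyl group and the imino group would help somewhat, but that neither could remove the penalty.

For the climb the calculation gives an 81.7 kcal/mol barrier in electronic energy at B3LYP-D3/TZVP in the gas phase (above the reactant as the data set optimised it on its own). On the height: the blind forecast of 48.0 kcal/mol for the barrier in electronic energy at B3LYP-D3/TZVP in the gas phase (above the reactant as the data set optimised it on its own) came out 33.7 kcal/mol too low.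

How do the two sides stand to each other? The calculation gives a reaction energy of 38.2 kcal/mol in electronic energy at B3LYP-D3/TZVP in the gas phase (between the molecules of the two sides, each as the data set optimised it on its own). For the back reaction it gives a reverse barrier of 43.5 kcal/mol in electronic energy at B3LYP-D3/TZVP in the gas phase (above the product as the data set optimised it on its own).

Where does C8 stand at the saddle point? The forecaster pictured C8 bridged between C1 and C6. It reasoned that a product-like saddle point should have a forming bond only somewhat stretched beyond a normal single bond. The breaking bond should by the same argument be considerably elongated.

The calculated geometry shows lengths of 1.76 Å for C8-C6 and 2.16 Å for C8-C1 at the transition state. On the forming bond: the forecast of 1.80 Å for C8-C6 came out 0.04 Å too long, which counts as a hit. On the breaking bond: the forecast of 2.10 Å for C8-C1 came out 0.06 Å too short, which counts as a hit.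

How much bonding do these distances carry? For what follows, the bond orders are of Wiberg's kind, in the IAO basis and the charges are IAO charges, at B3LYP-D3(BJ)/def2-SVP on the data set's geometries. The calculation gives a bond order of 0.56 for C8-C6 at the transition state and a bond order of 0.31 for C8-C1. On the share of each change: C8-C6 has made 57% of its change in bond order, and C8-C1 has made 68% of its change in bond order. On the position of the saddle point: the transition state is late.

What of the other two bonds of the four-atom ring? The calculation gives a bond order of 1.53 for C1-C9 at the transition state and a bond order of 1.23 for C6-C9.

Answer: a barrier of 81.7 kcal/mol in electronic energy at B3LYP-D3/TZVP in the gas phase (above the reactant as the data set optimised it on its own); a reaction energy of 38.2 kcal/mol in electronic energy at B3LYP-D3/TZVP in the gas phase (between the molecules of the two sides, each as the data set optimised it on its own).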